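Start with what sits on the atoms that react, and keep the drawing in front of you: `C[S@@:6](=[O:2])[CH2:8][CH:9]1CCCC1>>C[S:6][OH:2].C1CC[C:9](=[CH2:8])C1`. Take the sulfur, S6. What does it carry? A methyl group, the oxygen O2 drawn with a double bond, and the methylene carbon C8. The drawing also marks S6 as a stereocentre. Next to C8 stands C9, a ring carbon. What else does C9 carry? One hydrogen, H9. The ring holds five carbons and bears no other group.

Now read along the chain: O2, S6, C8, C9, H9. Oxygen stands at one end and hydrogen at the other, and these two end atoms are the ones that become bonded. What must happen to the drawn bonds? One bond forms, H9-O2. Two break, H9-C9 and C8-S6. And C9-C8 rises to a double bond.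

What comes out? The carbon side is the alkene `[CH2:8]=[C:9]1CCCC1`, with its ring intact and C8 as its methylene end. C8 keeps its two hydrogens, and C9 is now its one carbon neighbour. The sulfur side is the sulfenic acid `C[S:6][OH:2]`. There S6 has two neighbours, the methyl group and O2, each joined by a single bond, and O2 carries the former H9. The stereocentre of the reactant is gone. Do the ring bonds or the methyl group take part? They stand the same on both sides of the arrow. One molecule goes in, two come out, and all of these changes belong to the same step, across one saddle point.

How high is that saddle point?

Energies are electronic, at B3LYP-D3(BJ)/def2-SVP; the barrier is counted from the minimum at the reactant end of the path; each number in a solvent rests on single points at the gas-phase geometries and is set against the gas phase; 0.5 kcal/mol or less counts as about the same. For the elimination from `C[S@@:6](=[O:2])[CH2:8][CH:9]1CCCC1`, the calculation finds a barrier of 23.4 kcal/mol in the gas phase. In the conductor-like model acetonitrile raises the barrier by 2.9 kcal/mol and toluene raises it by 1.5 kcal/mol. In SMD acetonitrile raises the barrier by 2.1 kcal/mol and toluene raises it by 0.8 kcal/mol. The two continuum models part most for acetonitrile: SMD gives a barrier 0.8 kcal/mol lower than the conductor-like model. Charges are IAO charges. The named atoms are O2 and S6 of the sulfinyl group, the methylene carbon C8, the ring carbon C9 and its hydrogen H9; at them H9-O2 forms, H9-C9 and C8-S6 break, and C9-C8 rises to a double bond. The named atoms bear 0.56 e less charge, whatever its sign, at the transition state than at the reactant end of the path. In every 100 steps computed alike whose named atoms bear over 0.10 e less charge, signs aside, at the transition state, acetonitrile in the conductor-like model lowers the barrier in 31, raises it in 33 and leaves it about the same in 36: this step belongs to the 33 with the higher barrier; in SMD acetonitrile raises this step's barrier. This step's gas-phase barrier is better taken from ωB97M-V/def2-TZVP, which on the same geometries gives 35.7 kcal/mol.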